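The forecaster could see the structures, the bonds that change, the level and the medium. It could see no number of the calculation.

The step as drawn is `CC(C)/[CH:8]=[S+:9]/[O-:2].c1cc([CH:1]=[CH2:3])cs1>>CC(C)[C@@H:8]1[S:9][O:2][CH2:3][C@H:1]1c1ccsc1`. As drawn, from left to right, this step is a 1,3-dipolar cycloaddition of a sulfine (a thiocarbonyl oxide) to an alkene. Partner A is `CC(C)/[CH:8]=[S+:9]/[O-:2]`, which bears O2, C8 and S9, and partner B is `[CH2:3]=[CH:1]c1ccsc1`, which bears C1 and C3. O2 is bonded to S9, and S9 to C8. C8 carries the isopropyl group, C1 carries the thiophene ring, and C3 is a methylene end. Two bonds form, C8-C1 and O2-C3, and a ring of five atoms closes through C8, S9, O2, C3 and C1. C8-S9 drops to a single bond, and so does C1-C3.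

What should the two forming bonds look like at the saddle point? The thiophene ring should stabilise partial radical or cationic character on C1, so the forecaster expected the bond to that carbon to lag. The forecaster also thought that the isopropyl group and the ring would hamper the approach of C8 to C1. C3 should be open to attack, and the oxygen end of the sulfine should be the more nucleophilic one. The forecaster concluded that O2-C3 would be the more advanced bond and that C8-C1 would be the longer one.

How high should the climb be? The forecaster judged the sulfine to be a reactive dipole and the vinylthiophene to be an activated alkene. It reasoned that the approach would still cost conjugation in both partners and a twist of the isopropyl group. It expected a barrier set by the balance of the two.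

Where should the saddle point lie along the path? The forecaster pictured both forming bonds as still long and the end carbons as already pyramidalized. It concluded that the transition state would be central.

Now the calculation, which starts from the shape of the path. Along the path the bonds change in one stage.

Take the carbon-carbon contact. In the finished ring the calculation has C8-C1 measuring 1.56 Å at the product end of the path, and the optimised saddle point has C8-C1 measuring 2.30 Å at the transition state. The forecast of 2.30 Å for C8-C1 came out exactly right, which counts as a hit.

The oxygen-carbon contact comes next. The ring as closed has O2-C3 measuring 1.41 Å at the product end of the path, and the same saddle point has O2-C3 measuring 2.03 Å at the transition state. The forecast of 2.15 Å for O2-C3 came out 0.12 Å too long, which counts as a hit.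

How far have the bonds come at that point? For this question, bond orders are Wiberg bond orders in the IAO basis and charges are IAO charges, at B3LYP-D3(BJ)/def2-SVP. The computed structure has C8-C1 with a bond order of 0.34 at the transition state and O2-C3 with a bond order of 0.40. Inside the partners it has C8-S9 with a bond order of 1.33, C1-C3 with a bond order of 1.46 and S9-O2 with a bond order of 1.10. C8-C1 stands at 35% of its change in bond order, and O2-C3 stands at 41% of its change in bond order. The two forming bonds have made 38% of their change in bond order on average. The blind forecast that the transition state would be central does not hold: the transition state is early.

Which way does charge travel between the two molecules? Partner A has taken up 0.05 e of charge at the transition state, and partner B has given up 0.05 e of charge at the transition state. The frontier orbitals stand beside this. The calculation places the HOMO of partner A at -6.7 eV at B3LYP-D3(BJ)/def2-SVP and the LUMO of partner A at -1.9 eV at B3LYP-D3(BJ)/def2-SVP. For the other molecule it places the HOMO of partner B at -6.1 eV at B3LYP-D3(BJ)/def2-SVP and the LUMO of partner B at -0.9 eV at B3LYP-D3(BJ)/def2-SVP. The gap from the HOMO of partner B to the LUMO of partner A at B3LYP-D3(BJ)/def2-SVP, 4.2 eV, is smaller than the gap from the HOMO of partner A to the LUMO of partner B at B3LYP-D3(BJ)/def2-SVP, 5.8 eV.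

Now the energies. What follows is electronic energy at M06-2X/def2-TZVP on geometries from B3LYP-D3(BJ)/def2-SVP in the gas phase wherever nothing else is named, with each barrier counted from the separated molecules. This step's numbers are for its exo transition state. The whole step comes to a -34.0 kcal/mol reaction energy in electronic energy between the separate, relaxed molecules of the two sides at M06-2X/def2-TZVP//B3LYP-D3(BJ)/def2-SVP in the gas phase.

What does it take to bring the two molecules into their saddle-point shapes? The electronic distortion energy of partner B at B3LYP-D3(BJ)/def2-SVP in the gas phase, 7.7 kcal/mol, is smaller than that of partner A, 14.7 kcal/mol. Once they are so shaped, the calculation has an electronic interaction energy of -13.8 kcal/mol between the two distorted partners at the transition state at B3LYP-D3(BJ)/def2-SVP in the gas phase. The 14.7 kcal/mol of electronic energy to distort partner A, the 7.7 kcal/mol of electronic energy to distort partner B and the electronic interaction energy of -13.8 kcal/mol between them add up to the barrier of 8.6 kcal/mol in electronic energy above the separated molecules at B3LYP-D3(BJ)/def2-SVP in the gas phase.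

How high is the climb from the separated molecules? The step faces a barrier of 19.9 kcal/mol in electronic energy above the separated molecules at M06-2X/def2-TZVP//B3LYP-D3(BJ)/def2-SVP in the gas phase. The blind forecast of 17.0 kcal/mol for the barrier in electronic energy above the separated molecules at M06-2X/def2-TZVP//B3LYP-D3(BJ)/def2-SVP in the gas phase came out 2.9 kcal/mol too low.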